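Student: What does this step do, how high is its barrier, and what does its transition state look like?

Tutor: The forecaster started from the drawing alone: `CO[C:9](=[CH2:7])[CH2:1][N+:6](C)(C)[O-:3]>>CO[C:9]([CH2:7][O:3][N:6](C)C)=[CH2:1]`. It pictured the oxygen on the nitrogen swinging over to the far end of the allyl unit, with the near carbon-nitrogen bond letting go in the same motion.

Let us check that picture against the atoms, one at a time. In the reactant, N6 carries a formal positive charge, and O3 on it carries a formal negative charge. N6 also bears two methyl groups and is bonded to C1. C1 is joined to C9, and C9 bears the methoxy group and a double bond to C7. In the product, O3 is bonded to C7 and to N6, and neither atom carries a formal charge. The two methyl groups stay on the nitrogen, the methoxy group stays on C9, and the two sides hold the same atoms. So C1-N6 breaks and C7-O3 forms. The double bond moves over as well: C7-C9 drops to a single bond and C9-C1 rises to a double bond. As drawn, from left to right, this step is a [2,3]-Meisenheimer rearrangement of an allylic amine oxide.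

Now follow the forecaster toward a height for the barrier. The forecaster reasoned that the methoxy group would make C7 rich in electrons. It argued that an anionic oxygen attacking that carbon should find the extra density no help, which would push the barrier up a little. It also reasoned that the same group should stabilize positive character building at C9, and that this would pull the other way. The forecaster judged that the two effects would roughly cancel. It thought the cyclic arrangement would cost little entropy, and it thought the nitrogen-oxygen bond would be weak and easily repolarized. The forecaster concluded with a single figure for the barrier.

Then came the shape of the transition state. The forecaster expected the step to be strongly downhill, since a neutral product would replace a charged nitrogen-oxygen pair and a stronger carbon-oxygen bond would replace a carbon-nitrogen bond. It reasoned that the transition state should therefore be early, closer to the reactant than to the product. It pictured the breaking bond as stretched but far from broken, and it pictured the new contact as still long. The forecaster expected the breaking bond to be a touch longer than the forming one.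

With those expectations laid out, we can turn to the calculation, and we start with the height. Unless something else is named, barriers are counted from the minimum at the reactant end of the path and given in free energy (harmonic, 1 M), in the gas phase, at ωB97M-V/def2-TZVP//B3LYP-D3(BJ)/def2-SVP. Level after level on the same structures (the saddle point and the minima on both sides, from B3LYP-D3(BJ)/def2-SVP), the barrier in free energy (harmonic, 1 M) above the minimum at the reactant end of the path in the gas phase reads 12.9 kcal/mol at B3LYP-D3(BJ)/def2-SVP, 15.2 kcal/mol at B3LYP/6-31G(d), 16.3 kcal/mol at PBE0-D3(BJ)/def2-SVP, 23.5 kcal/mol at ωB97X-D/def2-TZVP and 25.4 kcal/mol at ωB97M-V/def2-TZVP. The blind forecast of 22.0 kcal/mol for the barrier in free energy (harmonic, 1 M) above the minimum at the reactant end of the path at ωB97M-V/def2-TZVP//B3LYP-D3(BJ)/def2-SVP in the gas phase turned out 3.4 kcal/mol too low.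

Set against this climb stands a reaction energy of -11.2 kcal/mol at ωB97M-V/def2-TZVP//B3LYP-D3(BJ)/def2-SVP in the gas phase, in free energy (harmonic, 1 M), between the minima at the two ends of the path.

A continuum around the molecule comes next. At B3LYP-D3(BJ)/def2-SVP, in electronic energy, the SMD (solvation model based on density) continuum model of toluene in place of the gas phase raises the barrier, counted from the reactant at its lowest located minimum, by 2.3 kcal/mol. At B3LYP-D3(BJ)/def2-SVP, in electronic energy, the SMD (solvation model based on density) continuum model of acetonitrile in place of the gas phase raises the barrier, counted from the reactant at its lowest located minimum, by 5.1 kcal/mol.

Now look at the saddle point itself, one bond at a time. For the bond that forms, the optimised structure has C7-O3 at 1.42 Å at the product end of the path, and then C7-O3 at 2.15 Å at the transition state. The forecast of 2.05 Å for C7-O3 turned out 0.10 Å too short, which counts as a hit.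

Take the bond that breaks in the same way. The structures have C1-N6 at 1.53 Å at the reactant end of the path, and then C1-N6 at 2.31 Å at the transition state. The forecast of 2.10 Å for C1-N6 turned out 0.21 Å too short.

How far have the bonds come by that point? By bond order is meant the Wiberg bond order in the IAO basis, by charge the IAO charge, at B3LYP-D3(BJ)/def2-SVP. The saddle point has C7-O3 with a bond order of 0.33 at the transition state and C1-N6 with a bond order of 0.26. The two bonds of the allyl unit stand at C9-C1 with a bond order of 1.43 and C7-C9 with a bond order of 1.42.

Look next at two atoms. The oxygen shows O3 with a charge of -0.71 e at the reactant end of the path, and then O3 with a charge of -0.44 e at the transition state. The carbon that parts from the nitrogen shows C1 with a charge of -0.17 e at the reactant end of the path, and then C1 with a charge of -0.30 e at the transition state.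

Now put the bonds on a common scale. C7-O3 has covered 34% of the way to its product bond order, and C1-N6 has covered 70% of the way to its product bond order. At the transition state, C7-O3 is less advanced than C1-N6. The path has a single stage, and along the path C1-N6 changes before C7-O3. On average the two forming and breaking bonds stand at 52% of their change in bond order at the transition state, with a synchronicity of 0.65 at the transition state. The blind forecast that the transition state would be early does not hold: the transition state is central.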